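`CC/[CH:9]=[N+:8](\C)[CH2-:2].C[C:3]#[C:4]Br`

The bonds change within a ring of five atoms: C2, N8 and C9 of `CC/[CH:9]=[N+:8](\C)[CH2-:2]`, and C3 and C4 of `C[C:3]#[C:4]Br`. In the first partner N8 carries the formal positive charge and a methyl group, C2 is the methylene end with the formal negative charge, and C9 is joined to an ethyl group. In the second partner C3 bears a methyl group and C4 bears the bromine atom. Two bonds form: C9-C3 closes on one side, and C2-C4 closes on the other. As drawn, C9-N8 drops to a single bond, and the triple bond of the alkyne is left as the double bond of the product `CC[C@@H:9]1[N:8](C)[CH2:2][C:4](Br)=[C:3]1C`. The whole step is `CC/[CH:9]=[N+:8](\C)[CH2-:2].C[C:3]#[C:4]Br>>CC[C@@H:9]1[N:8](C)[CH2:2][C:4](Br)=[C:3]1C`.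

One saddle point lies on this path. How high is it, and from which starting point is the height counted? What do other levels of theory give for the same geometries?

An energy needs its convention: what follows is electronic energy at ωB97M-V/def2-TZVP on geometries from B3LYP-D3(BJ)/def2-SVP in the gas phase wherever nothing else is named, with each barrier counted from the separated molecules. In that convention the saddle point has a -1.4 kcal/mol barrier in electronic energy above the separated molecules at ωB97M-V/def2-TZVP//B3LYP-D3(BJ)/def2-SVP in the gas phase.

Is there a second starting point for the count? For the same saddle point the calculation finds a 3.0 kcal/mol barrier in electronic energy above the complex of the two partners at ωB97M-V/def2-TZVP//B3LYP-D3(BJ)/def2-SVP in the gas phase. How far apart do the two starting points lie? Here counted from the complex of the two partners the barrier in electronic energy at B3LYP-D3(BJ)/def2-SVP in the gas phase is 5.6 kcal/mol higher than counted from the separated molecules. Keep basis-set superposition in mind: with a double-zeta basis, partners that sit close use each other's basis functions, so the complex and the saddle point both come out a few kcal/mol too low relative to the separated molecules.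

Next comes the level of theory, with every structure kept as it is. Side by side, the barrier in electronic energy above the separated molecules in the gas phase, always with the saddle point and the minima on both sides as optimised at B3LYP-D3(BJ)/def2-SVP, comes to -3.4 kcal/mol at B3LYP-D3(BJ)/def2-SVP, 3.2 kcal/mol at B3LYP/6-31G(d), -3.3 kcal/mol at M06-2X/6-31G(d), -0.9 kcal/mol at M06-2X/def2-TZVP and -1.4 kcal/mol at ωB97M-V/def2-TZVP. How does each change of level shift the value? For the first change, going from B3LYP-D3(BJ)/def2-SVP to B3LYP/6-31G(d)//B3LYP-D3(BJ)/def2-SVP, in electronic energy in the gas phase, raises the barrier, counted from the separated molecules, by 6.6 kcal/mol. For the second, going from B3LYP-D3(BJ)/def2-SVP to M06-2X/6-31G(d)//B3LYP-D3(BJ)/def2-SVP, in electronic energy in the gas phase, moves the barrier, counted from the separated molecules, by 0.1 kcal/mol, which counts as about the same. For the third, going from B3LYP-D3(BJ)/def2-SVP to M06-2X/def2-TZVP//B3LYP-D3(BJ)/def2-SVP, in electronic energy in the gas phase, raises the barrier, counted from the separated molecules, by 2.5 kcal/mol.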